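The reaction as drawn, `C[Si](C)(C)[C:9]1=[CH:7][CH2:3][CH:10]=[CH:6][CH2:1]1>>C[Si](C)(C)[c:9]1[cH:7][cH:3][cH:10][cH:6][cH:1]1.[H][H]`, has one substituent on its ring: a trimethylsilyl group on C9, and C9 is bonded directly to the reacting atom C1.

The step drawn here, read from left to right, is a loss of dihydrogen from a cyclohexa-1,4-diene to an arene.

What is the reactant? It is a six-membered carbon ring with two double bonds, C7-C9 and C6-C10. The silicon atom bears three methyl groups and is bonded to the ring through C9.

Which carbons hold the hydrogens that react? C1 and C3 are the two methylene carbons of the ring, and each bears two hydrogens: H1 is one of the pair on C1, H3 one of the pair on C3. Two ring carbons stand between C1 and C3 on each path around the ring: C9 and C7 on one, C6 and C10 on the other.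

What sits next to these two carbons? C1 has C9 and C6 as neighbours, and C3 has C7 and C10. Of these four, C9 bears the trimethylsilyl group, while C6, C7 and C10 each bear one hydrogen.

Which bonds to hydrogen change? C1-H1 and H3-C3 break, and H3-H1 forms: two bonds break and one forms.

What happens in the ring? C3-C7, C3-C10, C9-C1 and C1-C6, each single as drawn in the reactant, gain double-bond character. C7-C9 and C6-C10 drop in bond order. The bond from C9 to silicon is absent from the bonds that change.

What is new in the products? There is a benzene ring, `C[Si](C)(C)[c:9]1[cH:7][cH:3][cH:10][cH:6][cH:1]1`, in which C1 and C3 each bear one hydrogen, and a molecule of dihydrogen, `[H][H]`, made of H1 and H3.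

Counted from the reactant at its lowest located minimum; in this class one molecule passes through the saddle point; all at B3LYP-D3(BJ)/def2-SVP, geometries and harmonic frequencies too, as an ideal gas at 298.15 K and 1 atm. Added here are the changes in zero-point energy and thermal enthalpy and the entropy term, which is minus the temperature times the change in entropy. A correction of -3.9 kcal/mol leads from 44.7 kcal/mol in electronic energy to 40.8 kcal/mol in free energy. 74 reactions counted for the class: a median correction of -4.0 kcal/mol, four in five between -4.3 kcal/mol and -3.5 kcal/mol; here it lies inside that range. Among these reactions a correction of -4.0 kcal/mol brought the electronic barrier to the one in free energy, within a margin of 0.5 kcal/mol, in at least four cases in five. Here: 44.7 kcal/mol less 4.0 kcal/mol leaves 40.7 kcal/mol, against 40.8 kcal/mol computed: 0.1 kcal/mol apart, inside the margin.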